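`C[C-:1]=[N+:9]=[C:2](C)O.O[CH3:3]`

What is the barrier of this step, where does it stand among the steps of its class, and what do I allow for on a next one?

Look at the groups on the reacting atoms as drawn: a methyl group on C1, a methyl group and a hydroxyl group on C2, and a hydroxyl group on C3, in the reaction `C[C-:1]=[N+:9]=[C:2](C)O.O[CH3:3]>>C/[C:1](=[N:9]/[CH:2](C)O)[CH2:3]O`. In this step, as in every member of its class, a carbon-carbon bond forms, a carbon-hydrogen bond forms, a carbon-hydrogen bond breaks and a carbon-nitrogen double bond becomes a single bond; the members are steps that start from two molecules, all from a public data set and recomputed here. Of a structure only the changing bonds, and which of them have an atom in common, decide on membership; 10 non-hydrogen atoms is the largest member's size.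

Now take the two molecules in turn. The core of the larger one is C1, N9 and C2 in a row, joined by two double bonds, with a formal negative charge on C1 and a formal positive charge on N9. N9 carries no group of its own and stands next to both C1 and C2. The other molecule is methanol, whose carbon C3 bears the hydroxyl group and three hydrogens, one of them named H3. Two bonds form, C3-C1 and C2-H3, and C3-H3 breaks, which carries H3 from C3 to C2. The double bond C2-N9 drops to a single bond. In the product, C1 bears the methylene carbon C3 with its hydroxyl group, C2 bears the former H3, and N9 has a single bond to C2. The product has no formal charges.

On geometries from B3LYP-D3(BJ)/def2-SVP throughout: electronic energies in the gas phase, with barriers from the separated molecules. From B3LYP-D3(BJ)/def2-SVP to ωB97M-V/def2-TZVP this step's barrier goes from 35.5 kcal/mol to 41.9 kcal/mol: by +6.4 kcal/mol. Its class, 78 steps computed alike, has a median of +3.1 kcal/mol for that change, with eight of ten from +1.0 kcal/mol to +6.3 kcal/mol: this step lies over the upper end of that span. Here the allowance outweighs the class's median move, +3.1 kcal/mol; the barrier at ωB97M-V/def2-TZVP of a next step computed alike is estimated by its barrier at B3LYP-D3(BJ)/def2-SVP with the class's median added, give or take 3.2 kcal/mol: of the steps counted, eight of ten or more bear that out. Left as it stands, this step's 35.5 kcal/mol at B3LYP-D3(BJ)/def2-SVP lies 6.4 kcal/mol from its barrier at ωB97M-V/def2-TZVP; adding the median gives 38.6 kcal/mol and leaves 3.3 kcal/mol: outside the allowance. This step is one of the 78 steps counted.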